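Let us start with what is drawn. In `C1CO[B:3]([CH2:7][CH:4]=[CH2:1])O1` the boron B3 sits in a five-membered ring between two oxygens and carries an allyl chain: the methylene C7 on boron, then C4, then the terminal methylene C1. The partner `CC[CH:8]=[O:9]` is an aldehyde with an ethyl group on the carbonyl carbon C8. To reach `CC[C@H:8]([CH2:1][CH:4]=[CH2:7])[O:9][B:3]1OCCO1`, C1-C8 forms and B3-O9 forms, while C7-B3 breaks. C4-C7 rises to a double bond, C1-C4 drops to a single bond, and O9-C8 drops to a single bond. The reacting atoms close a ring of six at the saddle point, and its shape is a boat.

What would one expect from the structures alone? The forecaster reasoned that boron flanked by two oxygen donors should be only a moderate acid site. It expected the unhindered glycol ester to help. It also expected the boat to cost something over a chair, so its barrier estimate would sit above the chair value. For the reaction energy the forecaster argued that a very strong boron-oxygen bond and a new carbon-carbon bond would replace the carbon-boron bond and the carbonyl pi bond, so the step should release energy.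

Now we need a convention: what follows is electronic energy at ωB97M-V/def2-TZVP on geometries from B3LYP-D3(BJ)/def2-SVP in the gas phase wherever nothing else is named, with each barrier counted from the separated molecules. For this saddle point we then write on the board a barrier in electronic energy above the separated molecules at ωB97M-V/def2-TZVP//B3LYP-D3(BJ)/def2-SVP in the gas phase that comes to 12.0 kcal/mol. On the height of the climb, the blind forecast of 17.0 kcal/mol for the barrier in electronic energy above the separated molecules at ωB97M-V/def2-TZVP//B3LYP-D3(BJ)/def2-SVP in the gas phase was 5.0 kcal/mol too high. Across the whole step the calculation gives a -40.6 kcal/mol reaction energy in electronic energy between the separate, relaxed molecules of the two sides at ωB97M-V/def2-TZVP//B3LYP-D3(BJ)/def2-SVP in the gas phase. The blind forecast of -28.0 kcal/mol for the reaction energy in electronic energy between the separate, relaxed molecules of the two sides at ωB97M-V/def2-TZVP//B3LYP-D3(BJ)/def2-SVP in the gas phase was 12.6 kcal/mol too high.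

Next, the starting point of the count. The two partners form a complex, and from there we have a barrier in electronic energy above the complex of the two partners at ωB97M-V/def2-TZVP//B3LYP-D3(BJ)/def2-SVP in the gas phase that comes to 17.6 kcal/mol. At the geometry's own level, counted from the complex of the two partners the barrier in electronic energy at B3LYP-D3(BJ)/def2-SVP in the gas phase is 7.7 kcal/mol higher than counted from the separated molecules. The depth of the complex is no sharp number here: in a double-zeta basis close partners borrow each other's basis functions, and that lowers both the complex and the transition state by a few kcal/mol against the separated molecules.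

Then the level of theory, with nothing else touched: on the geometries optimised at B3LYP-D3(BJ)/def2-SVP, the saddle point's and those of the minima on both sides, the barrier in electronic energy above the separated molecules in the gas phase comes to 6.6 kcal/mol at B3LYP-D3(BJ)/def2-SVP, 6.9 kcal/mol at B3LYP-D3(BJ)/6-31G(d), 9.8 kcal/mol at M06-2X/6-311+G(d,p), 14.7 kcal/mol at ωB97X-D/def2-TZVP and 12.0 kcal/mol at ωB97M-V/def2-TZVP. As shifts, set against B3LYP-D3(BJ)/def2-SVP, M06-2X/6-311+G(d,p)//B3LYP-D3(BJ)/def2-SVP raises the barrier, counted from the separated molecules, by 3.2 kcal/mol, both in electronic energy in the gas phase. Likewise, set against B3LYP-D3(BJ)/def2-SVP, ωB97X-D/def2-TZVP//B3LYP-D3(BJ)/def2-SVP raises the barrier, counted from the separated molecules, by 8.0 kcal/mol, both in electronic energy in the gas phase.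

Finally the medium. For the polar continuum, going from the gas phase to the SMD (solvation model based on density) continuum model of acetonitrile at B3LYP-D3(BJ)/def2-SVP, in electronic energy, raises the barrier, counted from the separated molecules, by 1.3 kcal/mol. For the other solvent, going from the gas phase to the SMD (solvation model based on density) continuum model of toluene at B3LYP-D3(BJ)/def2-SVP, in electronic energy, moves the barrier, counted from the separated molecules, by 1.0 kcal/mol, which counts as about the same.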